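Which bonds are new and which are lost in `C[N+:7](=[CH2:3])[N-:4]C(=O)C(F)(F)F.CS(=O)(=O)/[CH:8]=[CH:9]/C>>CS(=O)(=O)[C@@H:8]1[N:4](C(=O)C(F)(F)F)[N:7](C)[CH2:3][C@H:9]1C`, and what sits at each reacting atom?

In `C[N+:7](=[CH2:3])[N-:4]C(=O)C(F)(F)F`, N4 bears a trifluoroacetyl group and a formal negative charge, and its neighbour N7 bears a methyl group and a formal positive charge; C3, the methylene end, is double-bonded to N7. In `CS(=O)(=O)/[CH:8]=[CH:9]/C`, C8 bears a methylsulfonyl group and one hydrogen, C9 bears a methyl group and one hydrogen, and the methylsulfonyl and methyl groups stand trans across the double bond between C8 and C9. The product `CS(=O)(=O)[C@@H:8]1[N:4](C(=O)C(F)(F)F)[N:7](C)[CH2:3][C@H:9]1C` is a five-membered ring of three carbons and two adjacent nitrogens. As drawn, from left to right, this step is a 1,3-dipolar cycloaddition of an azomethine imine to an alkene.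

Two bonds form. The new bond C3-C9 joins the methylene carbon to the alkene carbon that bears the methyl group. The new bond N4-C8 joins the acylated nitrogen to the alkene carbon that bears the methylsulfonyl group. C3-N7 drops to a single bond, and C9-C8 drops to a single bond. Neither N4 nor N7 carries a formal charge on the product side. C8 now holds a nitrogen and a sulfur on the same carbon. C8 and C9 are stereocentres in the product, each drawn with a defined configuration.

The energies are electronic, in the gas phase; only the level of the energy changes: the geometries are those of B3LYP-D3(BJ)/def2-SVP; by reaction energy is meant the difference between the separate, relaxed molecules of the two sides. This step's reaction energy reads -36.9 kcal/mol at M06-2X/def2-TZVP and -40.1 kcal/mol at ωB97M-V/def2-TZVP: a shift of -3.2 kcal/mol. For this class (238 counted steps), shifts run from -3.4 kcal/mol to -2.3 kcal/mol in eight cases of ten, with a median of -2.9 kcal/mol; this step is among those counted and lies inside that span. Given a further step of the class, the class's rule gives its reaction energy at ωB97M-V/def2-TZVP as the one at M06-2X/def2-TZVP less 2.9 kcal/mol, give or take 0.6 kcal/mol, that span's farthest reach from its median; the margin is on the shift between the two levels alone, not on how accurate either level is. Applied to this step, the rule turns -36.9 kcal/mol into -39.8 kcal/mol (less 2.9 kcal/mol); the calculation at ωB97M-V/def2-TZVP has -40.1 kcal/mol; 0.3 kcal/mol apart, inside the margin.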